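I start with the reactant, `C[N+:2](C)([O-:4])[CH2:9][CH2:1]C#N`. N2 is a positively charged nitrogen with two methyl groups, the negatively charged oxygen O4, and the methylene C9. C9 is bonded to C1, and C1 carries the cyano group and the hydrogen H1. I count the loop: O4, N2, C9, C1, H1. That is a ring of five atoms, and it is the ring of the transition state.

Now the bonds. H1-O4 forms. H1-C1 breaks. C9-N2 breaks. C1-C9 rises to a double bond. The fragments are `CN(C)O` and `C=CC#N`. One molecule goes in, two come out.

What does it cost to reach the saddle point? And which number do I mean when I say "the barrier"? I fix a convention before anything else: barriers are counted from the reactant at its lowest located minimum; unless something else is named they are given in electronic energy, in the gas phase, at ωB97M-V/def2-TZVP//B3LYP-D3(BJ)/def2-SVP.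

For the bare electronic energy, this level of theory gives a barrier of 16.5 kcal/mol.

Next term: zero-point energy, the vibrational energy a molecule keeps even at absolute zero. Here going from electronic energy to electronic energy with zero-point energy lowers the barrier by 3.0 kcal/mol.

Next: enthalpy, which adds the thermal energy of motion at finite temperature. With it I get a barrier of 13.4 kcal/mol in enthalpy above the reactant at its lowest located minimum at ωB97M-V/def2-TZVP//B3LYP-D3(BJ)/def2-SVP in the gas phase.

Next: free energy, which brings in entropy. With every vibration treated as a harmonic oscillator, going from electronic energy to free energy (harmonic, 1 atm) lowers the barrier by 3.0 kcal/mol.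

Does the treatment of soft vibrations matter? After Grimme, the entropy of each vibration is a blend of a harmonic oscillator's and a free rotor's, and the softer the vibration, the more of the rotor goes into it. Zero-point energy and enthalpy stay harmonic. That treatment yields a barrier of 13.6 kcal/mol in free energy (low modes after Grimme, 1 atm) above the reactant at its lowest located minimum at ωB97M-V/def2-TZVP//B3LYP-D3(BJ)/def2-SVP in the gas phase.

Does the standard state matter? I switch the reference concentration and find a barrier of 13.6 kcal/mol in free energy (low modes after Grimme, 1 M) above the reactant at its lowest located minimum at ωB97M-V/def2-TZVP//B3LYP-D3(BJ)/def2-SVP in the gas phase.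

Second choice: the zero. There is only one reactant molecule, but I can still count from the minimum that the path itself runs into, which gives a barrier of 16.5 kcal/mol in electronic energy above the minimum at the reactant end of the path at ωB97M-V/def2-TZVP//B3LYP-D3(BJ)/def2-SVP in the gas phase.

Third choice: the level of theory, with the geometry kept fixed. Set side by side, the same saddle point gives a barrier in electronic energy above the reactant at its lowest located minimum of 11.8 kcal/mol at B3LYP-D3(BJ)/def2-SVP, 10.7 kcal/mol at PBE0-D3(BJ)/def2-SVP, 12.8 kcal/mol at ωB97M-V/def2-SVP, 16.3 kcal/mol at ωB97X-D/def2-TZVP and 16.5 kcal/mol at ωB97M-V/def2-TZVP.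

Against the geometry's own level I note two shifts. Going from B3LYP-D3(BJ)/def2-SVP to ωB97M-V/def2-SVP//B3LYP-D3(BJ)/def2-SVP moves the barrier by 1.0 kcal/mol, which counts as about the same. Going from B3LYP-D3(BJ)/def2-SVP to ωB97X-D/def2-TZVP//B3LYP-D3(BJ)/def2-SVP raises the barrier by 4.5 kcal/mol.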